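I start with the drawing: `Clc1cccc(CC[S@@H+:3][SiH2-:7])c1>>Clc1cccc(CC[S:3][SiH3:7])c1`. On the left, S3 carries a formal plus charge and three groups: the hydrogen H3, the silicon Si7, and a two-carbon chain that leads to a benzene ring with a chlorine meta to the chain. Si7 carries a formal minus charge and two hydrogens of its own. Two methylene carbons lie between the ring and S3, and neither the ring nor the chlorine is bonded to a reacting atom. On the right, both formal charges are gone: the S3-H3 bond breaks, the Si7-H3 bond forms, and Si7 ends up with three hydrogens. As drawn, from left to right, this step is a shift of a hydrogen from sulfur to silicon in the Lewis adduct of a silylene with a single thiol molecule, the second half of the insertion into the S-H bond, computed in the gas phase.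

As a synthetic chemist I want one number for this step, and I need to know what that number stands for. How high is the barrier? Does it shift when I change the kind of energy? From which point is it counted? Where does the step end up?

Throughout, the level is ωB97M-V/def2-TZVP//B3LYP-D3(BJ)/def2-SVP in the gas phase, the energies are given in electronic energy and a barrier is counted from the reactant at its lowest located minimum, unless something else is named. The step then carries a 20.5 kcal/mol barrier at ωB97M-V/def2-TZVP//B3LYP-D3(BJ)/def2-SVP in the gas phase, in electronic energy, above the reactant at its lowest located minimum. That is the bare electronic number, and the other kinds of energy come one at a time from here.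

Zero-point energy comes next, with an 18.1 kcal/mol barrier at ωB97M-V/def2-TZVP//B3LYP-D3(BJ)/def2-SVP in the gas phase, in electronic energy with zero-point energy, above the reactant at its lowest located minimum. Seen as a shift at the geometry level, the barrier, counted from the reactant at its lowest located minimum, falls by 2.4 kcal/mol when electronic energy with zero-point energy takes the place of electronic energy at B3LYP-D3(BJ)/def2-SVP in the gas phase. Enthalpy gives a 17.9 kcal/mol barrier at ωB97M-V/def2-TZVP//B3LYP-D3(BJ)/def2-SVP in the gas phase, in enthalpy, above the reactant at its lowest located minimum. Free energy brings an 18.8 kcal/mol barrier at ωB97M-V/def2-TZVP//B3LYP-D3(BJ)/def2-SVP in the gas phase, in free energy (harmonic, 1 atm), above the reactant at its lowest located minimum. A separate treatment of the low modes gives an 18.6 kcal/mol barrier at ωB97M-V/def2-TZVP//B3LYP-D3(BJ)/def2-SVP in the gas phase, in free energy (low modes after Grimme, 1 atm), above the reactant at its lowest located minimum.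

The standard state of a free energy is the reference concentration or pressure at which every species is taken to stand. The harmonic treatment at the other standard state shows an 18.8 kcal/mol barrier at ωB97M-V/def2-TZVP//B3LYP-D3(BJ)/def2-SVP in the gas phase, in free energy (harmonic, 1 M), above the reactant at its lowest located minimum. The low-mode treatment at that standard state shows an 18.6 kcal/mol barrier at ωB97M-V/def2-TZVP//B3LYP-D3(BJ)/def2-SVP in the gas phase, in free energy (low modes after Grimme, 1 M), above the reactant at its lowest located minimum.

Now the starting point. The left side is one molecule as drawn, with no partners to pull apart. The path has a minimum of its own at the reactant end, and the climb can also be counted from there. That count gives a 20.4 kcal/mol barrier at ωB97M-V/def2-TZVP//B3LYP-D3(BJ)/def2-SVP in the gas phase, in electronic energy, above the minimum at the reactant end of the path.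

What remains is where the step leads, with the former H3 on Si7 and both formal charges gone. The step has a -44.4 kcal/mol reaction energy at B3LYP-D3(BJ)/def2-SVP in the gas phase, in electronic energy, between the minima at the two ends of the path. The step has a -45.3 kcal/mol reaction energy at ωB97M-V/def2-TZVP//B3LYP-D3(BJ)/def2-SVP in the gas phase, in electronic energy, between the minima at the two ends of the path.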